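At the reactant end of the path, every bond still stands as drawn on the left of this reaction: `[Cl:8][C:9][Cl:2].FC(F)(F)OC[C:1]#[CH:6]>>FC(F)(F)OC[C:1]1=[CH:6][C@:9]1([Cl:8])[Cl:2]`. The step drawn here, read from left to right, is an addition of a singlet carbene to an alkyne (a cyclopropene forms).

What are the two molecules at this end? The one on the left is a lone carbon, C9, bearing two chlorine atoms, Cl8 and Cl2. As drawn, C9 has these two bonds and no others. The one on the right is a chain of three carbons ending in an ether. C1 and C6 are joined by a triple bond. C6 is the terminal carbon of the alkyne and carries one hydrogen. C1 is the inner alkyne carbon and carries a methylene group. That methylene group is bound to an oxygen, and the oxygen is bound to a trifluoromethyl group.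

Which bonds must form? C9-C6 forms and C9-C1 forms. These are the two new bonds of the step, and both start from the same atom, C9. No drawn bond breaks anywhere in the reaction.

What becomes of the link between the two alkyne carbons? C6-C1 is a triple bond on the left and a double bond on the right. The count at each atom comes out even. C6 has four bonds on the left: three to C1 and one to hydrogen. On the right it has two to C1, one to C9 and one to hydrogen. C1 makes the same exchange, with its methylene group in the place of the hydrogen. C9 goes from two bonds to four.

What stands on the right of the arrow? The product holds a ring of three atoms: C1, C6 and C9. The ring has its double bond between C1 and C6, and C9 is the saturated ring carbon, carrying both chlorine atoms.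

Which groups sit on or next to the atoms that react? C9 bears the two chlorine atoms, drawn alike. C6 bears hydrogen alone. C1 bears the methylene group, and the oxygen stands one atom further out along that chain, with the three fluorine atoms on the carbon beyond it. So the two alkyne carbons that receive C9 are unlike as drawn: one carries a hydrogen, the other a carbon chain.

Energies are electronic, at B3LYP-D3(BJ)/def2-SVP in the gas phase, counted from the complex of the two partners; how far a bond has come means the share made of its change in Wiberg bond order between the path's two ends. 5.2 kcal/mol up to the saddle point, -66.7 kcal/mol from end to end of the path. At the saddle point C9-C6 measures 2.60 Å (bond order 0.28) and C9-C1 measures 2.11 Å (bond order 0.31). 28%: so far, on the mean, the two forming bonds have come at the saddle point; over 45 steps of the class, computed alike, the median is 26%, and the middle eight tenths run from 18% to 31%: this step lies inside that span. These steps split at their median reaction energy, -66.8 kcal/mol: the more downhill half has its saddle points at a median of 26%, the other half at 24%: in this class the two halves do not part clearly; this step is of the less downhill half. Its class beside two others computed alike, in the order of their median reaction energies; each gives that median and the median of how far the bonds have come at the saddle points: this step's class, 45 steps: -66.8 kcal/mol, 26%; a transfer of two hydrogens from an amine borane to a carbonyl group, 97 steps: -15.3 kcal/mol, 38%; a loss of carbon monoxide from a furan-2,3-dione to an alpha-oxoketene, 158 steps: +18.8 kcal/mol, 69%.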